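On the ring of `O=c1o[cH:5][c:7](C(F)(F)F)[cH:3][cH:1]1`, C1 stands next to the carbonyl carbon, C5 is bonded to the ring oxygen, and C7, the neighbour of C5, bears the trifluoromethyl group. C3 lies between C7 and C1 and carries a hydrogen. On `C[C:8]#[C:2]Br`, C8 bears the methyl group and C2 bears the bromine.

The whole step is drawn as `O=c1o[cH:5][c:7](C(F)(F)F)[cH:3][cH:1]1.C[C:8]#[C:2]Br>>C[C:8]1=[C:2](Br)[C@@H:5]2OC(=O)[C@H:1]1[CH:3]=[C:7]2C(F)(F)F`.

The step drawn here, read from left to right, is a Diels-Alder reaction of a 2-pyrone with an alkyne.

Two bonds form, C1-C8 and C5-C2, and none breaks. In the drawn product C3-C7 rises to a double bond, while C1-C3 and C7-C5 drop to single bonds and C2-C8 drops from a triple to a double bond.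

From these structures one would expect both new bonds to arise over a single saddle point, with no intermediate on the way. The forecaster reasoned, mistakenly, that the carbonyl group should make C1 the most electrophilic end of the ring, and that C5 should be the more nucleophilic end; in this pyrone C5 is the electrophilic end and C1 the more nucleophilic one. It reasoned that bromine on C2 should leave C8 the more electron-rich alkyne carbon, so that, on its mistaken view of the ring, C1 with C8 would be the best polar match. The forecaster expected C1-C8 to change before C5-C2.

The forecaster reasoned that an alkyne should be a poor partner and that the pyrone ring would give up stabilisation on the way to the saddle point. It thought the carbonyl, trifluoromethyl and methyl groups should help only somewhat. The forecaster concluded that one forming bond running ahead and an exothermic product would put the transition state at a central position.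

The atoms to watch along the path are C1 and C8 on one side of the new ring, C5 and C2 on the other. Unless something else is named, an energy here is an electronic energy at B3LYP-D3(BJ)/def2-SVP in the gas phase, and a barrier is counted from the complex of the two partners. Bond orders are Wiberg bond orders in the IAO basis. Take the two gaps, C1 to C8 and C5 to C2. 1% into the stretch of the path in which the bonds change, the electronic energy at B3LYP-D3(BJ)/def2-SVP in the gas phase stands at 15.0 kcal/mol above the complex of the two partners; C1-C8 is 2.74 Å long (bond order 0.04), C5-C2 is 2.59 Å long (0.06).

How high does the path climb? The calculation arrives at a barrier of 28.7 kcal/mol in electronic energy above the complex of the two partners at ωB97M-V/def2-TZVP//B3LYP-D3(BJ)/def2-SVP in the gas phase. On the path, the climb comes out as a barrier of 25.7 kcal/mol in electronic energy above the complex of the two partners at B3LYP-D3(BJ)/def2-SVP in the gas phase. The blind forecast of 27.0 kcal/mol for the barrier in electronic energy above the complex of the two partners at B3LYP-D3(BJ)/def2-SVP in the gas phase lies 1.3 kcal/mol over the calculated value and counts as a hit.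

Where on the path does the transition state lie? The transition state comes at 36% of the stretch of the path in which the bonds change. The blind forecast that the transition state would be central does not hold: judged by how far the bond changes have come at the transition state, 32% on average (under 40% early, over 60% late), the transition state is early; the per cent of the stretch says where it lies on the way, which is another measure.

How do C1-C8 and C5-C2 stand to each other along the path? C1-C8 is half changed at 56% of the stretch of the path in which the bonds change, and C5-C2 is half changed at 43% of that stretch. The blind forecast that C1-C8 would change before C5-C2 along the path has the numbers leaning against it: they put C5-C2 ahead, though not by enough on every measure for a firm call.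

How many stages does the path have? The forecast that the path would run in one stage holds: the path runs in one stage.

The same two bonds, C1-C8 and C5-C2, come up once more. 97% into the stretch of the path in which the bonds change, the electronic energy at B3LYP-D3(BJ)/def2-SVP in the gas phase stands at 16.5 kcal/mol below the complex of the two partners; C1-C8 is 1.70 Å long (bond order 0.86), C5-C2 is 1.55 Å long (0.96).

The point at 97% of that stretch is not the path's end: its energy stands 18.8 kcal/mol above the minimum at the product end of the path. The calculation gives a reaction energy in electronic energy between the minima at the two ends of the path at B3LYP-D3(BJ)/def2-SVP in the gas phase that comes to -35.3 kcal/mol.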